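On seeing `[H]/[O+:1]=[C-:9]/[CH:3]=C\C`, the forecaster thought of a carbene in charged disguise. As drawn, O1 carries a positive and C9 a negative formal charge, and C9 is joined to C3, which bears H3 and is doubly bonded to the carbon next to the methyl group. In the product `CC=[C:3]=[CH:9][OH:1]` the former H3 stands on C9, O1 is a plain hydroxyl oxygen, and C3 is the middle carbon of two cumulated double bonds. So C3-H3 breaks, C9-H3 forms, and the three atoms C3, H3 and C9 make up the ring of the transition state.

The forecaster reasoned that the lone pair on O1 would feed into the empty orbital on C9 and make that carbon reluctant to accept the migrating hydrogen. It reasoned further that H3 leaves a doubly bonded carbon, so that its departure should disturb the neighbouring pi system and add to the cost. Against this, the forecaster judged that the product would be the stabler species. From these considerations the forecaster expected the climb to be costly despite the favourable balance. For the geometry, the forecaster pictured a tight arrangement in which the hydrogen would bridge the two carbons. Because the climb was expected to be costly, the forecaster argued that H3 should sit roughly midway, with both partial bonds stretched to like lengths, and that the transition state should be central.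

The geometry comes first. In the starting minimum the optimised structure has C3-H3 at 1.10 Å at the reactant end of the path. At the saddle point the departing bond appears as C3-H3 at 1.32 Å at the transition state. On this breaking bond: the forecast of 1.34 Å for C3-H3 is 0.02 Å longer than the calculated value and counts as a hit. The product minimum has C9-H3 at 1.10 Å at the product end of the path. The new contact to the carbene carbon is found as C9-H3 at 1.34 Å at the transition state. The forecast of 1.36 Å for C9-H3 is 0.02 Å longer than the calculated value and counts as a hit.

How far has each bond come in electronic terms? A convention is needed here: the bond orders are of Wiberg's kind, in the IAO basis and the charges are IAO charges, at B3LYP-D3(BJ)/def2-SVP. The bridging hydrogen is held by a bond order of 0.45 for C3-H3 at the transition state and a bond order of 0.44 for C9-H3. The heavy-atom frame at the same point shows a bond order of 1.56 for C9-C3 and a bond order of 1.15 for C9-O1. Expressed as progress, C3-H3 has covered 52% of the way to its product bond order, while C9-H3 has covered 46% of the way to its product bond order. On average the two forming and breaking bonds stand at 49% of their change in bond order, and the analysis assigns a synchronicity of 0.94 at the transition state. As to where the saddle point lies along the path, the blind forecast that the transition state would be central holds: this is a central transition state. The path has a single stage.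

The charges describe the migrating atom and its two partners. The reactant has H3 with a charge of 0.11 e at the reactant end of the path, and the saddle point has H3 with a charge of 0.22 e at the transition state. For the carbon that gives up the hydrogen the pair is C3 with a charge of -0.18 e at the reactant end of the path and C3 with a charge of -0.05 e at the transition state. For the receiving carbon it is C9 with a charge of -0.10 e at the reactant end of the path and C9 with a charge of -0.09 e at the transition state.

The energies remain, and their convention is this: unless something else is named, an energy here is an electronic energy at ωB97M-V/def2-TZVP on geometries from B3LYP-D3(BJ)/def2-SVP in the gas phase, and a barrier is counted from the minimum at the reactant end of the path. Across the whole step the calculation gives a reaction energy in electronic energy between the minima at the two ends of the path at ωB97M-V/def2-TZVP//B3LYP-D3(BJ)/def2-SVP in the gas phase that comes to -20.1 kcal/mol. The hydrogen shift itself requires a barrier of 34.3 kcal/mol in electronic energy above the minimum at the reactant end of the path at ωB97M-V/def2-TZVP//B3LYP-D3(BJ)/def2-SVP in the gas phase. Concerning that height, the blind forecast of 31.0 kcal/mol for the barrier in electronic energy above the minimum at the reactant end of the path at ωB97M-V/def2-TZVP//B3LYP-D3(BJ)/def2-SVP in the gas phase lies 3.3 kcal/mol under the calculated value.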